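`CC(C)[C:3](=[CH2:6])/[CH:4]=[CH:1]\[CH3:2]`

I begin with the bonds. H2-C6 forms. H2-C2 breaks. One hydrogen changes its carbon, and that is all the atom traffic there is.

I write the reactant with labels, `CC(C)[C:3](=[CH2:6])/[CH:4]=[CH:1]\[CH3:2]`, and the product beside it, `CC(C)/[C:3]([CH3:6])=[CH:4]/[CH:1]=[CH2:2]`. Now I trace the chain. C2 is the methyl carbon that holds H2. C2 is bonded to C1, C1 to C4, C4 to C3, C3 to C6. C6 is a terminal methylene carbon. C3 also carries the isopropyl group, which is drawn the same on both sides. I leave it alone.

Next, the carbon skeleton. In the reactant C1-C4 is drawn double, and it drops to a single bond. C3-C6 is drawn double too, and it drops to a single bond. C2-C1 rises to a double bond. C4-C3 rises to a double bond. So I count six bonds that change in this step, and H2 travels from one end of the five-carbon chain to the other.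

What do I want to know? How high is the barrier? Where on the path does the transition state lie? How do the two bonds to H2 stand there, one against the other? Does the path have one stage or several?

I need conventions before I read anything. On bonds, by bond order is meant the Wiberg bond order in the IAO basis, by charge the IAO charge. On energies, what follows is electronic energy at B3LYP-D3(BJ)/def2-SVP in the gas phase wherever nothing else is named, with each barrier counted from the minimum at the reactant end of the path.

Now I walk the path from the reactant end. I watch H2 and its two carbon partners, C2 and C6. In the calculation, at 1% of the stretch of the path in which the bonds change the electronic energy at B3LYP-D3(BJ)/def2-SVP in the gas phase is 13.4 kcal/mol above the minimum at the reactant end of the path, with H2-C6 at 2.05 Å (bond order 0.05), H2-C2 at 1.11 Å (0.90).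

I move on and look for the top. I keep my eyes on the same two distances. The computed path shows that the transition state lies at 50% of the stretch of the path in which the bonds change. There, at 50% of the stretch of the path in which the bonds change the electronic energy at B3LYP-D3(BJ)/def2-SVP in the gas phase is 33.3 kcal/mol above the minimum at the reactant end of the path, with H2-C6 at 1.44 Å (bond order 0.46), H2-C2 at 1.43 Å (0.47). As for the two bonds to H2, at the transition state, H2-C2 and H2-C6 are about equally far along. On its position, judged by how far the bond changes have come, the transition state is central.

I check the halfway marks of each bond as well. Along the way H2-C2 reaches half of its change at 49% of the stretch of the path in which the bonds change, and H2-C6 reaches half of its change at 51% of that stretch.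

Now the product side. H2 again, and the same two carbons. Here at 77% of the stretch of the path in which the bonds change the electronic energy at B3LYP-D3(BJ)/def2-SVP in the gas phase is 21.0 kcal/mol above the minimum at the reactant end of the path, with H2-C6 at 1.13 Å (bond order 0.83), H2-C2 at 1.82 Å (0.11).

How many stages does this make? By the computed profile, the path has a single stage.

The height remains. The path's own top corresponds to a barrier of 33.3 kcal/mol in electronic energy above the minimum at the reactant end of the path at B3LYP-D3(BJ)/def2-SVP in the gas phase. A second level on the same geometries yields a barrier of 37.6 kcal/mol in electronic energy above the minimum at the reactant end of the path at ωB97M-V/def2-TZVP//B3LYP-D3(BJ)/def2-SVP in the gas phase.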